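Two bonds to make and two to break in `Fc1cccc(=[S:4])[nH:6]1.[OH2:5]>>Fc1cccc([SH:4])[n:6]1.[OH2:5]`: H6-O5 and S4-H5 form, H6-N6 and O5-H5 break. Read from the drawing, the water oxygen O5 takes H6 off N6 and hands its own H5 over to S4. The step ends with S4 carrying the former H5, N6 bare of hydrogen, and a fresh water molecule.

That drawing is the fluoro member, with `Fc1cccc(=[S:4])[nH:6]1` as the ring compound. The chloro member starts from `[S:4]=c1cccc(Cl)[nH:6]1` and makes and breaks the very same bonds. The one difference is the halogen. It stands on neither of the reacting atoms: it sits on a ring carbon bonded to N6, the atom that gives up H6. S4 sits on the other ring carbon bonded to N6.

Anyone planning this swap has three questions. How high is the barrier for each halogen? How far has each of the four bonds come at the transition state of each member? And where does each reaction end up?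

Unless something else is named, an energy here is an electronic energy at ωB97M-V/def2-TZVP on geometries from B3LYP-D3(BJ)/ma-def2-SVP (with p functions on hydrogen) in a conductor-like polarizable continuum model of water and a barrier is counted from the separated molecules; the geometries were optimised in that medium too. In the calculation, from the chloro member to the fluoro member the barrier in electronic energy above the separated molecules at ωB97M-V/def2-TZVP//B3LYP-D3(BJ)/ma-def2-SVP (with p functions on hydrogen) in a conductor-like polarizable continuum model of water goes down by 1.9 kcal/mol, from 8.4 kcal/mol to 6.5 kcal/mol.

Now to the transition states. The bond orders are of Wiberg's kind, in the IAO basis, at B3LYP-D3(BJ)/ma-def2-SVP (with p functions on hydrogen). The halogen's carbon is bonded to N6. The bond to ask about next is H6-N6, along with the new bond to that hydrogen, H6-O5, and then the two bonds out at the water and the sulfur. How long is each of the four in each member, and what share of its change in bond order has each one made? The two members are about the same in the H6-O5 distance, the S4-H5 distance, the H6-N6 distance, the O5-H5 distance, the share of its change in bond order that H6-O5 has made, the share of its change in bond order that S4-H5 has made, the share of its change in bond order that H6-N6 has made and the share of its change in bond order that O5-H5 has made, all at the transition state.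

Within each member, the bonds can still be set against one another. Looking at the hydrogen in transit, at the transition state of the chloro member, H6-N6 and H6-O5 are about equally far along, and at the transition state of the fluoro member, H6-N6 and H6-O5 are about equally far along. Turning to the other bond that breaks, at the transition state of the chloro member, H6-N6 is further along than O5-H5, and at the transition state of the fluoro member, H6-N6 is further along than O5-H5. Out at the sulfur, at the transition state of the chloro member, S4-H5 is less advanced than H6-N6, and at the transition state of the fluoro member, S4-H5 is less advanced than H6-N6. The two new bonds compare like this: at the transition state of the chloro member, S4-H5 is less advanced than H6-O5, and at the transition state of the fluoro member, S4-H5 is less advanced than H6-O5. On the water itself, at the transition state of the chloro member, O5-H5 is less advanced than H6-O5, and at the transition state of the fluoro member, H6-O5 is further along than O5-H5.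

Where does the step end for each halogen? The reaction energy in electronic energy between the separate, relaxed molecules of the two sides at ωB97M-V/def2-TZVP//B3LYP-D3(BJ)/ma-def2-SVP (with p functions on hydrogen) in a conductor-like polarizable continuum model of water for the fluoro member, -1.0 kcal/mol, is lower than that for the chloro member, 1.3 kcal/mol.

The method behind the geometries has barriers of its own for the same pair. The barrier in electronic energy above the separated molecules at B3LYP-D3(BJ)/ma-def2-SVP (with p functions on hydrogen) in a conductor-like polarizable continuum model of water for the fluoro member, 5.6 kcal/mol, is lower than that for the chloro member, 7.0 kcal/mol.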